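Let us put the two partners on the board, `C[C-:8]=[N+:7]=[C:3](C)O` and `C[C-:8]=[N+:7]=[C:3](C)C`, each facing ethane, `C[CH3:5]`. In both, C8 carries a methyl group and the formal negative charge, N7 carries the formal positive charge, and C3 carries one methyl group of its own. The second group on C3 is what we vary: a hydroxy group in one member, a further methyl group in the other. Reading across the arrow, we see two bonds form, C8-H5 and C3-C5, while C5-H5 breaks and C3-N7 drops to a single bond. So the change sits directly on C3, an atom that gains a bond.

The forecaster reasoned that a methyl group would leave C3 strongly electrophilic. It reasoned that the lone pair of a hydroxy group would conjugate into the empty orbital at C3. That delocalization should lower the energy of the reactant and should blunt the electrophilicity of C3. The forecaster concluded that the methyl member would have the lower barrier, and it expected a moderate gap between the two members.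

Now to the calculation: what follows is electronic energy at ωB97M-V/def2-TZVP on geometries from B3LYP-D3(BJ)/def2-SVP in the gas phase wherever nothing else is named, with each barrier counted from the complex of the two partners. The blind forecast that the methyl member would have the lower barrier does not hold: the barrier in electronic energy above the complex of the two partners at ωB97M-V/def2-TZVP//B3LYP-D3(BJ)/def2-SVP in the gas phase for the hydroxy member, 33.8 kcal/mol, is lower than that for the methyl member, 39.3 kcal/mol. For the spacing between the two barriers, the blind forecast of 5.0 kcal/mol for the gap by which the methyl member would lie below the other, both barriers taken in electronic energy above the complex of the two partners at ωB97M-V/def2-TZVP//B3LYP-D3(BJ)/def2-SVP in the gas phase, came out 10.5 kcal/mol too large. Going from the methyl group to the hydroxy group on C3, the barrier in electronic energy above the complex of the two partners at ωB97M-V/def2-TZVP//B3LYP-D3(BJ)/def2-SVP in the gas phase of the hydroxy member lies 5.5 kcal/mol below that of the methyl member.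

What do the two transition states look like? For the bonds, by bond order is meant the Wiberg bond order in the IAO basis, at B3LYP-D3(BJ)/def2-SVP. We start at the atom that carries the change, and the bond to ask about is C3-C5. C3-C5 at the transition state of the hydroxy member, 2.47 Å, is shorter than that bond at the transition state of the methyl member, 2.53 Å.

Next we turn to H5, the atom passing from C5 to C8. The hydroxy member shows lengths of 1.39 Å for C8-H5 and 2.47 Å for C3-C5 and 1.40 Å for C5-H5 at the transition state of the hydroxy member, and C8-H5 and C5-H5 are about equally far along at the transition state of the hydroxy member. On our other column of the board, the methyl member shows lengths of 1.37 Å for C8-H5 and 2.53 Å for C3-C5 and 1.43 Å for C5-H5 at the transition state of the methyl member, and at the transition state of the methyl member, C8-H5 and C5-H5 are about equally far along. Across the pair, the two members are about the same in the C8-H5 distance, the C5-H5 distance, the share of its change in bond order that C8-H5 has made, the share of its change in bond order that C3-C5 has made and the share of its change in bond order that C5-H5 has made, all at the transition state.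

And where along the path does the saddle point stand? The transition state is central in both members.

How does the step end? Both members arrive at an imine, `C/C=N/C(C)(O)CC` and `C/C=N/C(C)(C)CC`. The reaction energy in electronic energy between the minima at the two ends of the path at ωB97M-V/def2-TZVP//B3LYP-D3(BJ)/def2-SVP in the gas phase for the methyl member, -44.9 kcal/mol, is higher than that for the hydroxy member, -49.0 kcal/mol.

Finally, let us write up the barriers at the level that supplied the geometries. The hydroxy member has a barrier for the hydroxy member of 31.9 kcal/mol in electronic energy above the complex of the two partners at B3LYP-D3(BJ)/def2-SVP in the gas phase. The methyl member has a barrier for the methyl member of 37.0 kcal/mol in electronic energy above the complex of the two partners at B3LYP-D3(BJ)/def2-SVP in the gas phase.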